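What could the forecaster see, and what was hidden from it? It saw the two structures, the list of bonds that change, and the method by which the answer would be obtained. It saw no energy, no length and no bond order. The reactant is `O=C1[NH:2][CH2:4][CH2:8]O1`, a five-membered ring that holds one carbon-carbon bond, C4-C8. Written with labels, the step is `O=C1O[CH2:8][CH2:4][NH:2]1>>O=C(O[CH3:8])[NH+:2]=[CH-:4]`. C4-C8 breaks and the ring opens. C4-H4 breaks and C8-H4 forms, so the hydrogen passes from one carbon to its neighbour and C8 ends as a methyl group on oxygen. In the product `[CH-:4]=[NH+:2]C(=O)O[CH3:8]` the carbon C4 is drawn with a formal negative charge, next to a nitrogen N2 that is drawn with a formal positive charge. The three reacting atoms C4, H4 and C8 form a three-membered ring at the saddle point.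

What did the forecaster make of this? The forecaster reasoned that the charged open-chain product should lie very high in energy. It reasoned that nothing in the reactant would help the ring to open, and that the carbonyl group could only spread the charge on nitrogen after the event, though this last idea is mistaken: the carbonyl group is an acceptor and cannot spread that positive charge at all. The forecaster expected a barrier well above those of ordinary organic steps. The forecaster concluded that a product so high should pull the transition state toward itself, so it expected a late one. On the geometry, it expected the hydrogen to bridge the two carbons roughly midway. The old bond to C4 should be stretched well beyond its normal length, and the new bond to C8 was expected to be a little longer still.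

What has to be known before any of this can be judged? To begin with, where the atoms stand. At the start the calculation gives C4-H4 measuring 1.10 Å at the reactant end of the path and C4-C8 measuring 1.54 Å. At the saddle point it finds 1.31 Å for C8-H4 and 1.31 Å for C4-H4 and 2.20 Å for C4-C8 at the transition state. How do the two bonds to the hydrogen compare there? By the calculation, C8-H4 at the transition state, 1.31 Å, and C4-H4, 1.31 Å, are about the same.

Lengths alone do not say how much bonding is left, and that calls for a definition: the bond orders are of Wiberg's kind, in the IAO basis and the charges are IAO charges, at B3LYP-D3(BJ)/def2-SVP. On that footing the calculation finds C8-H4 with a bond order of 0.45 at the transition state, C4-H4 with a bond order of 0.49 and C4-C8 with a bond order of 0.43. What of the bond to nitrogen? The calculation gives N2-C4 with a bond order of 1.25. How far along is the whole event? According to the calculation, the three forming and breaking bonds have made 51% of their change in bond order on average, and it assigns a synchronicity of 0.94 at the transition state. As to the course of the path, the path has a single stage.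

Does charge gather on the carbon that is drawn as an anion? The calculation puts a charge of -0.15 e on C4 at the reactant end of the path and a charge of -0.29 e on C4 at the transition state.

Now the height, which needs a convention: unless something else is named, an energy here is an electronic energy at M06-2X/def2-TZVP on geometries from B3LYP-D3(BJ)/def2-SVP in the gas phase, and a barrier is counted from the minimum at the reactant end of the path. The calculation gives a barrier of 94.2 kcal/mol in electronic energy above the minimum at the reactant end of the path at M06-2X/def2-TZVP//B3LYP-D3(BJ)/def2-SVP in the gas phase. For the step as a whole it gives a reaction energy of 69.7 kcal/mol in electronic energy between the minima at the two ends of the path at M06-2X/def2-TZVP//B3LYP-D3(BJ)/def2-SVP in the gas phase. How much hangs on the choice of method? In the calculation, the same saddle point gives a barrier in electronic energy above the minimum at the reactant end of the path in the gas phase of 91.2 kcal/mol at B3LYP-D3(BJ)/def2-SVP, 93.6 kcal/mol at ωB97M-V/def2-TZVP and 94.2 kcal/mol at M06-2X/def2-TZVP.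

That leaves the guesses, one at a time. On the height: the blind forecast of 95.0 kcal/mol for the barrier in electronic energy above the minimum at the reactant end of the path at M06-2X/def2-TZVP//B3LYP-D3(BJ)/def2-SVP in the gas phase came out 0.8 kcal/mol too high, which counts as a hit. On the bond that forms: the blind forecast of 1.42 Å for C8-H4 at the transition state came out 0.11 Å too long, which counts as a hit. On the bond that the hydrogen leaves: the forecast of 1.38 Å for C4-H4 came out 0.07 Å too long, which counts as a hit. On the place of the saddle point along the path: the blind forecast that the transition state would be late does not hold: this is a central transition state.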